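The question is how high the barrier of the step `Fc1cccc([NH2+:8][BH3-:6])c1.C[N:5]=[CH2:3]>>Fc1cccc([NH:8][BH2:6])c1.C[NH:5][CH3:3]` stands and what its transition state looks like.

The forecaster saw the structures, the bonds that change and what was asked, and it saw no number of the calculation. As drawn, from left to right, this step is a transfer of two hydrogens from an amine borane to an imine. Partner A is `[BH3-:6][NH2+:8]c1cccc(F)c1`, which bears H8, B6, N8 and H6, and partner B is `[CH2:3]=[N:5]C`, which bears C3 and N5. In partner A, B6 is bonded to N8 and carries H6, while N8 carries H8 and a ring with a fluorine meta to it. In partner B, C3 is double-bonded to N5, and N5 carries a methyl group. As drawn, H8-N8 and B6-H6 break, H8-N5 and H6-C3 form, and C3-N5 drops to a single bond. Partner A thus loses two hydrogens, and partner B receives them, H8 at N5 and H6 at C3.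

The forecaster reasoned that the aryl group on N8 would make H8 more acidic. It reasoned that the same group would drain electron density from B6 through N8 and make H6 a somewhat poorer hydride. The small imine should take H6 at C3 easily, and N5 should be reasonably basic. The forecaster judged the barrier from the balance of these effects. H6 should move ahead because B6-H6 should be longer and weaker than H8-N8. The forecaster expected H6-C3 to be well formed at the transition state, and it expected H8-N8 to be only slightly stretched. The forecaster concluded that one transfer ahead and the other behind would make the transition state central overall.

Now to the height of the step. For what comes next, energies are given in electronic energy at ωB97M-V/def2-TZVP//B3LYP-D3(BJ)/def2-SVP in the gas phase and a barrier is counted from the complex of the two partners, unless something else is named. The calculation gives a barrier of 20.4 kcal/mol in electronic energy above the complex of the two partners at ωB97M-V/def2-TZVP//B3LYP-D3(BJ)/def2-SVP in the gas phase. The blind forecast of 18.0 kcal/mol for the barrier in electronic energy above the complex of the two partners at ωB97M-V/def2-TZVP//B3LYP-D3(BJ)/def2-SVP in the gas phase lies 2.4 kcal/mol under the calculated value. Over the whole path, the step comes with a -27.8 kcal/mol reaction energy in electronic energy between the minima at the two ends of the path at ωB97M-V/def2-TZVP//B3LYP-D3(BJ)/def2-SVP in the gas phase.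

What does each partner pay to reach its shape at the saddle point? The electronic distortion energy of partner A at B3LYP-D3(BJ)/def2-SVP in the gas phase, 39.7 kcal/mol, is larger than that of partner B, 2.8 kcal/mol. The contact between the two partners in those shapes brings an electronic interaction energy of -41.1 kcal/mol between the two distorted partners at the transition state at B3LYP-D3(BJ)/def2-SVP in the gas phase.

How do the frontier orbitals of the two partners line up? Of the two pairings, the gap from the HOMO of partner A to the LUMO of partner B at B3LYP-D3(BJ)/def2-SVP, 7.0 eV, is larger than the gap from the HOMO of partner B to the LUMO of partner A at B3LYP-D3(BJ)/def2-SVP, 5.8 eV.

Where has the charge gone at the saddle point? Here bond orders are Wiberg bond orders in the IAO basis and charges are IAO charges, at B3LYP-D3(BJ)/def2-SVP. Across the pair, partner B has given up 0.22 e of charge at the transition state, and partner A has taken up 0.22 e of charge at the transition state. The carbon that receives H6 shows C3 with a charge of -0.10 e at the reactant end of the path and C3 with a charge of -0.04 e at the transition state.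

What of the carbon end of the transfer of H6? The path ends with H6-C3 measuring 1.11 Å at the product end of the path, and the optimised transition state has H6-C3 measuring 1.96 Å at the transition state. The forecast of 1.45 Å for H6-C3 is 0.51 Å shorter than the calculated value. The bond that supplies H6 opens with B6-H6 measuring 1.22 Å at the reactant end of the path and reaches B6-H6 measuring 1.28 Å at the transition state.

And the transfer of H8? The path opens with H8-N8 measuring 1.05 Å at the reactant end of the path, and the saddle point has H8-N8 measuring 1.41 Å at the transition state. The forecast of 1.18 Å for H8-N8 is 0.23 Å shorter than the calculated value. The receiving atom N5 shows H8-N5 measuring 1.19 Å, and the path closes with H8-N5 measuring 1.02 Å at the product end of the path.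

How far has each changing bond come? The bond order of H6-C3 at the transition state, 0.13, is smaller than that of H8-N5, 0.55, and the bond order of B6-H6 at the transition state, 0.81, is larger than that of H8-N8, 0.33. H8-N5 has covered 55% of the way to its product bond order at the transition state, and H8-N8 has covered 57% of the way to its product bond order. H6-C3 has covered 14% of the way to its product bond order, and B6-H6 has covered 18% of the way to its product bond order. Along the path H6-C3 lags behind H8-N8. The forecaster's guess that H6 would move ahead of H8 does not hold. The four forming and breaking bonds have made 36% of their change in bond order on average at the transition state. The blind forecast that the transition state would be central does not hold: the transition state is early.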